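`CC(C)(C)[CH:5]=[C:8]=O.BrC=[C:4]=[O:2]`

C5-C4 forms and C8-O2 forms, while C5-C8 drops to a single bond and C4-O2 drops to a single bond, in `CC(C)(C)[CH:5]=[C:8]=O.BrC=[C:4]=[O:2]>>CC(C)(C)[C@H:5]1[C:8](=O)[O:2]/[C:4]1=C/Br`. As drawn, from left to right, this step is a [2+2] cycloaddition of two ketenes to a 4-alkylidene beta-lactone (the diketene type).

The tert-butyl ketene, `CC(C)(C)[CH:5]=[C:8]=O`, carries a tert-butyl group and one hydrogen on its terminal carbon C5. Its central carbon C8 is doubly bonded to C5 and to an oxygen that has no label, and that oxygen stays on C8 from start to finish. The bromoketene, `BrC=[C:4]=[O:2]`, has its central carbon C4 doubly bonded to O2 and to an unlabelled carbon that bears bromine and one hydrogen. Both reactants are open chains, each with one cumulated carbon-carbon-oxygen unit.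

The pairing is crossed. Terminal carbon C5 of the tert-butyl ketene meets central carbon C4 of the bromoketene, and central carbon C8 of the tert-butyl ketene meets oxygen O2 of the bromoketene. The two ketenes therefore play different parts: one contributes its carbon-carbon double bond to the new ring, the other its carbon-oxygen double bond. The bromine-bearing carbon gains no new bond, and its double bond to C4 stands on both sides of the arrow.

The product, `CC(C)(C)[C@H:5]1[C:8](=O)[O:2]/[C:4]1=C/Br`, has a new four-membered ring of C5, C8, O2 and C4. C5 is now a stereocentre bearing the tert-butyl group and its hydrogen, C8 is the lactone carbonyl carbon, and C4 bears the exocyclic bromomethylidene double bond, with one defined geometry as drawn.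

Electronic energies in the gas phase, barriers from the separated molecules; both levels on geometries from B3LYP-D3(BJ)/def2-SVP. At B3LYP-D3(BJ)/def2-SVP this step's barrier is 16.7 kcal/mol, at B3LYP-D3(BJ)/def2-TZVP 19.0 kcal/mol: a move by +2.3 kcal/mol. For that change the class's median is +2.5 kcal/mol over 266 steps computed alike; eight of ten lie between +1.2 kcal/mol and +3.4 kcal/mol; this step lies inside that span. The barrier at B3LYP-D3(BJ)/def2-SVP with the class's median added came within 1.3 kcal/mol of the barrier at B3LYP-D3(BJ)/def2-TZVP in eight of ten or more of these steps: allow for as much on a next step of the class. For this step too the sum came within the allowance: 19.2 kcal/mol, 0.2 kcal/mol from its barrier at B3LYP-D3(BJ)/def2-TZVP.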